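Start with what is drawn: `FC(F)(F)[C:2]#[N+:5][S-:7].C[C:1](c1c(F)c(F)c(F)c(F)c1F)=[O:4]>>C[C@:1]1(c2c(F)c(F)c(F)c(F)c2F)[C:2](C(F)(F)F)=[N:5][S:7][O:4]1`. C2 carries a trifluoromethyl group and sits in a triple bond to N5, which bears the positive formal charge. S7, bonded to N5, bears the negative one. On the other partner, the carbonyl carbon C1 carries a methyl group and a pentafluorophenyl ring, and O4 is its double-bonded oxygen. On the product side C2-C1 and S7-O4 are the new bonds, and C1-O4 drops to a single bond. C2 and N5 stay joined, drawn with a double bond in the product. The product is drawn with a five-membered ring that holds carbon, carbon, nitrogen, sulfur and oxygen.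

As drawn, from left to right, this step is a 1,3-dipolar cycloaddition of a nitrile sulfide to a carbonyl group. This way round is one of two ways in which these two partners could add; calculation alone does not settle which way such partners take in an experiment.

So what do I quote when someone asks how high this step sits? Is there one number for it, or several for one and the same saddle point? How far apart do they lie once the kind of energy changes, and once the method changes?

For a start, what follows is electronic energy at ωB97M-V/def2-TZVP on geometries from B3LYP-D3(BJ)/def2-SVP in the gas phase, with each barrier counted from the separated molecules, wherever nothing else is named. The saddle point then comes out with a barrier of 13.5 kcal/mol at ωB97M-V/def2-TZVP//B3LYP-D3(BJ)/def2-SVP in the gas phase, in electronic energy, above the separated molecules.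

Now I walk through the kinds of energy, one at a time, on that same saddle point. With zero-point energy included, the step has a barrier of 14.5 kcal/mol at ωB97M-V/def2-TZVP//B3LYP-D3(BJ)/def2-SVP in the gas phase, in electronic energy with zero-point energy, above the separated molecules. Enthalpy gives a barrier of 13.8 kcal/mol at ωB97M-V/def2-TZVP//B3LYP-D3(BJ)/def2-SVP in the gas phase, in enthalpy, above the separated molecules. Next on the list stands a barrier of 29.2 kcal/mol at ωB97M-V/def2-TZVP//B3LYP-D3(BJ)/def2-SVP in the gas phase, in free energy (harmonic, 1 atm), above the separated molecules.

The treatment of low modes after Grimme gives each vibration an entropy between that of a harmonic oscillator and that of a free rotor, the closer to the rotor the softer the vibration, while zero-point energy and enthalpy stay harmonic. Treating the soft modes that way gives a barrier of 29.4 kcal/mol at ωB97M-V/def2-TZVP//B3LYP-D3(BJ)/def2-SVP in the gas phase, in free energy (low modes after Grimme, 1 atm), above the separated molecules. Changing the standard state gives a barrier of 27.3 kcal/mol at ωB97M-V/def2-TZVP//B3LYP-D3(BJ)/def2-SVP in the gas phase, in free energy (harmonic, 1 M), above the separated molecules. The low-mode treatment on that standard state gives a barrier of 27.5 kcal/mol at ωB97M-V/def2-TZVP//B3LYP-D3(BJ)/def2-SVP in the gas phase, in free energy (low modes after Grimme, 1 M), above the separated molecules.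

Now I leave the kind of energy alone and change the method on the same geometries. On the geometries optimised at B3LYP-D3(BJ)/def2-SVP, the saddle point's and those of the minima on both sides, the barrier in electronic energy above the separated molecules in the gas phase comes to 10.4 kcal/mol at B3LYP-D3(BJ)/def2-SVP, 14.7 kcal/mol at B3LYP-D3(BJ)/def2-TZVP, 15.7 kcal/mol at ωB97X-D/6-311+G(d,p) and 13.5 kcal/mol at ωB97M-V/def2-TZVP. Reading across, with B3LYP-D3(BJ)/def2-SVP as the reference, B3LYP-D3(BJ)/def2-TZVP//B3LYP-D3(BJ)/def2-SVP gives a barrier, counted from the separated molecules, that is 4.3 kcal/mol higher, in electronic energy in the gas phase. Likewise, with B3LYP-D3(BJ)/def2-SVP as the reference, ωB97X-D/6-311+G(d,p)//B3LYP-D3(BJ)/def2-SVP gives a barrier, counted from the separated molecules, that is 5.3 kcal/mol higher, in electronic energy in the gas phase.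

Last, where does the step lead? The path shows a -12.5 kcal/mol reaction energy at B3LYP-D3(BJ)/def2-SVP in the gas phase, in electronic energy, between the minima at the two ends of the path. The step has a -28.3 kcal/mol reaction energy at ωB97M-V/def2-TZVP//B3LYP-D3(BJ)/def2-SVP in the gas phase, in electronic energy, between the minima at the two ends of the path.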